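In `C/[N+:3]([O-:1])=[CH:7]/C1CC1.COC[C:4]#[C:6]C>>COC[C:4]1=[C:6](C)[O:1][N:3](C)[C@@H:7]1C1CC1`, two bonds have to be made, C7-C4 and O1-C6, and the drawing shows none that breaks outright. C7-N3 drops to a single bond in the same step. C4-C6 is drawn triple among the reactants and double in the product. In the first reactant, C7 carries a hydrogen and a cyclopropyl group, N3 carries a methyl group and the positive charge, and O1 carries the negative charge. In the second reactant, C4 carries a methoxymethyl group and C6 a methyl group. The ring of the product has five members: O1, N3, C7, C4 and C6.

The step drawn here, read from left to right, is a 1,3-dipolar cycloaddition of a nitrone to an alkyne.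

The saddle point and the minima on both sides were optimised at B3LYP-D3(BJ)/def2-SVP, and every other level named below is a single point on those structures. Two questions stand open. How high is the barrier of this step? How far does that number differ from level to level?

Here the level is B3LYP-D3(BJ)/def2-SVP in the gas phase, energies are told in electronic energy and a barrier is measured from the separated molecules, save where something else is named. For the saddle point the calculation finds a 6.0 kcal/mol barrier above the separated molecules, in electronic energy at B3LYP-D3(BJ)/def2-SVP in the gas phase. Across the whole step it has a reaction energy that comes to -51.4 kcal/mol between the separate, relaxed molecules of the two sides, in electronic energy at B3LYP-D3(BJ)/def2-SVP in the gas phase.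

The first change is one of basis set alone. This gives a 5.9 kcal/mol barrier above the separated molecules, in electronic energy at B3LYP-D3(BJ)/6-31G(d)//B3LYP-D3(BJ)/def2-SVP in the gas phase. Beside it stands a reaction energy that comes to -52.1 kcal/mol between the separate, relaxed molecules of the two sides, in electronic energy at B3LYP-D3(BJ)/6-31G(d)//B3LYP-D3(BJ)/def2-SVP in the gas phase. Set against B3LYP-D3(BJ)/def2-SVP, B3LYP-D3(BJ)/6-31G(d)//B3LYP-D3(BJ)/def2-SVP moves the barrier, counted from the separated molecules, by 0.1 kcal/mol: the two values count as about the same; both barriers are in electronic energy in the gas phase.

The next level keeps that basis set and takes another functional. Its single point yields a 7.3 kcal/mol barrier above the separated molecules, in electronic energy at M06-2X/6-31G(d)//B3LYP-D3(BJ)/def2-SVP in the gas phase. The two sides of the step then stand at a reaction energy that comes to -56.8 kcal/mol between the separate, relaxed molecules of the two sides, in electronic energy at M06-2X/6-31G(d)//B3LYP-D3(BJ)/def2-SVP in the gas phase. Set against B3LYP-D3(BJ)/def2-SVP, M06-2X/6-31G(d)//B3LYP-D3(BJ)/def2-SVP raises the barrier, counted from the separated molecules, by 1.3 kcal/mol; both barriers are in electronic energy in the gas phase.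

Three further levels share one functional and run through three basis sets. The first of them returns an 8.3 kcal/mol barrier above the separated molecules, in electronic energy at ωB97X-D/def2-SVP//B3LYP-D3(BJ)/def2-SVP in the gas phase, paired with a reaction energy that comes to -57.3 kcal/mol between the separate, relaxed molecules of the two sides, in electronic energy at ωB97X-D/def2-SVP//B3LYP-D3(BJ)/def2-SVP in the gas phase. Set against B3LYP-D3(BJ)/def2-SVP, ωB97X-D/def2-SVP//B3LYP-D3(BJ)/def2-SVP raises the barrier, counted from the separated molecules, by 2.3 kcal/mol; both barriers are in electronic energy in the gas phase.

The second of the three yields a 12.3 kcal/mol barrier above the separated molecules, in electronic energy at ωB97X-D/6-311+G(d,p)//B3LYP-D3(BJ)/def2-SVP in the gas phase, paired with a reaction energy that comes to -50.3 kcal/mol between the separate, relaxed molecules of the two sides, in electronic energy at ωB97X-D/6-311+G(d,p)//B3LYP-D3(BJ)/def2-SVP in the gas phase. Set against B3LYP-D3(BJ)/def2-SVP, ωB97X-D/6-311+G(d,p)//B3LYP-D3(BJ)/def2-SVP raises the barrier, counted from the separated molecules, by 6.3 kcal/mol; both barriers are in electronic energy in the gas phase.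

The third returns a 14.3 kcal/mol barrier above the separated molecules, in electronic energy at ωB97X-D/def2-TZVP//B3LYP-D3(BJ)/def2-SVP in the gas phase, paired with a reaction energy that comes to -49.1 kcal/mol between the separate, relaxed molecules of the two sides, in electronic energy at ωB97X-D/def2-TZVP//B3LYP-D3(BJ)/def2-SVP in the gas phase. Set against B3LYP-D3(BJ)/def2-SVP, ωB97X-D/def2-TZVP//B3LYP-D3(BJ)/def2-SVP raises the barrier, counted from the separated molecules, by 8.3 kcal/mol; both barriers are in electronic energy in the gas phase.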